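Start with what you can read off the drawing, the groups on and next to the reacting atoms: `[H]/N=C(/O)[CH2:1][CH:5](C=O)[NH2:8]>>O=C[C-:5]=[NH2+:8].[H]/N=C(/O)[CH3:1]`. This step is classed by the bonds that change in it: a carbon-hydrogen bond forms, a carbon-carbon bond breaks, a carbon-hydrogen bond breaks and a carbon-nitrogen single bond becomes a double bond; the other members are steps that start from one molecule, taken from two public data sets and computed anew, that share this pattern. The sorting looks at the changing bonds and at which of them share an atom, at nothing beyond in the molecule; the members hold up to 10 non-hydrogen atoms.

What do you have at the start? One molecule, `[H]/N=C(/O)[CH2:1][CH:5]([NH2:8])C=O`. C5 carries four things: the amino nitrogen N8, a formyl group, the hydrogen H5 and the methylene carbon C1. C1 carries two hydrogens of its own and a carbon with a hydroxyl group and a doubly bonded imine nitrogen, which has one hydrogen on it.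

Which bonds change? C5-H5 breaks and C1-H5 forms. C5-C1 breaks as well, and the one molecule becomes two. C5-N8 rises to a double bond. And at the saddle point? There C1, H5 and C5 form a three-membered ring, and N8 lies outside it.

What do you get at the end? In `[H]/N=C(\[CH3:1])O`, C1 is now a methyl carbon that bears the former H5. In `[NH2+:8]=[C-:5]C=O`, C5 bears the formyl group and the doubly bonded N8, and the drawing puts a formal negative charge on C5 and a formal positive charge on N8.

B3LYP-D3(BJ)/def2-SVP, gas phase, for energies, geometries and harmonic frequencies alike; in this class one molecule passes through the saddle point, and both barriers count from the minimum at the reactant end of the path. Vibrations keep half a quantum each even at absolute zero: the zero-point energy; its change on the way to the saddle point goes into the barrier. This step has an electronic barrier of 61.5 kcal/mol; with zero-point energy it stands at 56.8 kcal/mol: a correction of -4.7 kcal/mol. The class is counted over 89 steps: their median correction is -5.0 kcal/mol, and four in five of them fall between -5.6 kcal/mol and -4.2 kcal/mol; the step told here lies inside that range. To estimate a further step of this class, take 5.0 kcal/mol off its electronic barrier and expect to be within 0.8 kcal/mol, as for at least four in five counted steps. Tried on this step: 61.5 kcal/mol with 5.0 kcal/mol taken off comes to 56.5 kcal/mol; the calculation gives 56.8 kcal/mol: 0.3 kcal/mol off, inside the margin. B3LYP-D3(BJ)/def2-SVP puts this step's electronic barrier too low: on the same geometries ωB97M-V/def2-TZVP gives 70.1 kcal/mol.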